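`CCN(C)C[CH2:9][CH2:8][OH:7]`

Trust only what the drawing shows. C8 carries the hydroxyl oxygen O7 and the hydrogen H8, and it is bonded to the methylene carbon C9. The next carbon along the chain is attached to an amine nitrogen that also bears a methyl and an ethyl group.

The step as drawn is `CCN(C)C[CH2:9][CH2:8][OH:7]>>[H]/[O+:7]=[C-:8]\[H].CCN(C)C[CH3:9]`. Two bonds break, C8-H8 and C8-C9, while C9-H8 forms and C8-O7 rises to a double bond. The fragment holding C8 and O7 is drawn with a formal negative charge on C8 and a formal positive charge on O7, and C9 becomes a methyl group. At the transition state three of the named atoms stand in a ring, and C8-O7 lies outside it.

The forecaster judged this step to be a carbene insertion run in reverse. It reasoned that the forward insertion would be nearly barrierless once the fragments meet. The forecaster argued that two broken bonds should be repaid by only one new carbon-hydrogen bond and a weak stabilization at C8-O7. It concluded that the barrier should equal the full reaction energy plus a small increment. The forecaster pictured a very late transition state resembling the separated fragments. It expected C8-C9 to stretch and weaken well ahead of the hydrogen migration, and it expected H8 to cross to C9 only in the last stretch. The forecaster assumed a single concerted but strongly asynchronous event with no intermediate.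

Now for the path itself. What follows is electronic energy at B3LYP-D3(BJ)/def2-SVP in the gas phase wherever nothing else is named, with each barrier counted from the minimum at the reactant end of the path. Bond orders are Wiberg bond orders in the IAO basis.

Where on the path does the transition state stand? The transition state comes at 38% of the stretch of the path in which the bonds change. The blind forecast that the transition state would be late does not hold: judged by how far the bond changes have come, the transition state is central.

And what of C9-H8, C8-H8 and C8-C9 at that saddle point? 38% into the stretch of the path in which the bonds change, the electronic energy at B3LYP-D3(BJ)/def2-SVP in the gas phase stands at 81.9 kcal/mol above the minimum at the reactant end of the path; C9-H8 is 1.38 Å long (bond order 0.37), C8-H8 is 1.25 Å long (0.57), C8-C9 is 2.28 Å long (0.51).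

How high is that saddle point? The calculation gives a barrier of 81.9 kcal/mol in electronic energy above the minimum at the reactant end of the path at B3LYP-D3(BJ)/def2-SVP in the gas phase. Beside it stands a barrier of 86.6 kcal/mol in electronic energy above the minimum at the reactant end of the path at ωB97M-V/def2-TZVP//B3LYP-D3(BJ)/def2-SVP in the gas phase. On the height of the climb, the blind forecast of 83.0 kcal/mol for the barrier in electronic energy above the minimum at the reactant end of the path at B3LYP-D3(BJ)/def2-SVP in the gas phase was 1.1 kcal/mol too high, which counts as a hit.

Do the three bonds change one after the other? C9-H8 is half changed at 42% of the stretch of the path in which the bonds change; C8-H8 is half changed at 41% of that stretch; C8-C9 is half changed at 38% of that stretch. H8 thus crosses to C9 earlier, and more nearly in step with the weakening of C8-C9, than the forecaster expected. The blind forecast that C8-C9 would change before C9-H8 along the path stays open: the calculation does not settle it.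

Is there any resting place for C8 and H8 between the two ends? The forecast that the path would run in one stage holds: the path runs in one stage.

What remains of C8-H8 and C8-C9 near the close of the stretch? 97% into the stretch of the path in which the bonds change, the electronic energy at B3LYP-D3(BJ)/def2-SVP in the gas phase stands at 68.0 kcal/mol above the minimum at the reactant end of the path; C9-H8 is 1.10 Å long (bond order 0.90), C8-H8 is 1.99 Å long (0.06), C8-C9 is 2.84 Å long (0.05).

The point at 97% of that stretch is not the path's end: its energy stands 6.6 kcal/mol above the minimum at the product end of the path. The step has a 61.4 kcal/mol reaction energy in electronic energy between the minima at the two ends of the path at B3LYP-D3(BJ)/def2-SVP in the gas phase. At this level the barrier lies well above that energy, so the insertion, counted from the minimum at the product end and not from separated fragments, is further from barrierless than the forecaster expected.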